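Look at what sits on and beside the reacting atoms in this step, `[H]/N=C\[C:7](O)([C:3]#C)[C-:6]=[NH2+:2]>>[H]/N=C\[C:7](O)=[C:6](\[C:3]#C)[NH2:2]`: C7 carries a hydroxyl group, an ethynyl group joined through C3 and an imine carbon, and it is also bonded to C6, which is double-bonded to N2. A carbon-carbon bond forms, a carbon-carbon bond breaks, a carbon-carbon single bond becomes a double bond and a carbon-nitrogen double bond becomes a single bond: this pattern the step shares with the other members of its class, steps that start from one molecule, all from a public data set, all recomputed alike. In the steps of one class the same bonds change and the same ones share an atom; the members have at most 10 non-hydrogen atoms. What is unusual about the reactant as you see it drawn? C6 has only two neighbours, C7 and N2, and it bears a formal negative charge. Right beside it, N2 bears two hydrogens and a formal positive charge. Which bonds change? The ethynyl group changes carbon: C7-C3 breaks and C6-C3 forms. Meanwhile, C6-N2 drops to a single bond and C7-C6 rises to a double bond. What does the saddle point look like? There, three of the four labelled atoms, C3, C6 and C7, form a ring, and N2 lies outside it. And what is new in the product? It carries no formal charges, and a new double bond joins C7, which now bears only the hydroxyl group and the imine carbon as substituents, to C6, which now bears the ethynyl group and an amino group. On geometries from B3LYP-D3(BJ)/def2-SVP throughout: electronic energies in the gas phase, with barriers from the minimum at the reactant end of the path. Between B3LYP-D3(BJ)/def2-SVP and ωB97M-V/def2-TZVP this step's barrier moves by +6.5 kcal/mol: from 27.6 kcal/mol to 34.1 kcal/mol. The class's own record, 137 steps computed alike: a median move of +3.5 kcal/mol, eight of ten from +1.8 kcal/mol to +5.4 kcal/mol: this step lies over the upper end of that span. For a next step of this class computed alike, add the class's median to its barrier at B3LYP-D3(BJ)/def2-SVP and allow 1.9 kcal/mol either way for the barrier at ωB97M-V/def2-TZVP: it held in eight of ten or more of these steps. This step's own barriers, 27.6 kcal/mol at B3LYP-D3(BJ)/def2-SVP and 34.1 kcal/mol at ωB97M-V/def2-TZVP, differ by 6.5 kcal/mol; the class's median added gives a sum of 31.1 kcal/mol, 3.0 kcal/mol away: outside the allowance. This step belongs to the 137 steps counted.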